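Which bonds change in `C[N+:7]([C-:4](c1ccc([N+](=O)[O-])cc1)[CH:1]=[CH2:9])=[CH2:8]>>C[N:7]1[C:4](c2ccc([N+](=O)[O-])cc2)=[CH:1][CH2:9][CH2:8]1`, and what barrier does the calculation give this step? In the reactant `C[N+:7]([C-:4](c1ccc([N+](=O)[O-])cc1)[CH:1]=[CH2:9])=[CH2:8]`, C4 carries the formal negative charge and bears two groups besides N7: a para-nitrophenyl group and a vinyl group, whose inner carbon is C1 and whose methylene end is C9. N7, next to C4, carries the formal positive charge; it bears a methyl group and is doubly bonded to C8, a second methylene end. The step drawn here, read from left to right, is a 1,5-electrocyclisation of a C-vinyl azomethine ylide. The atoms that take part run in an open chain of five: C8, N7, C4, C1, C9. C8 and C9 stand at its two ends, each bearing two hydrogens; C1 bears one hydrogen, and N7 and C4 bear none. C8-C9 forms, and it is the one new bond between atoms that stand apart in the reactant. The other three changes are changes of bond order along the chain. C4-C1 rises to a double bond, while C1-C9 drops to a single bond and N7-C8 drops to a single bond. The methyl group on N7 and the para-nitrophenyl group on C4 stay bonded to those atoms. The product `C[N:7]1[C:4](c2ccc([N+](=O)[O-])cc2)=[CH:1][CH2:9][CH2:8]1` holds a new five-membered ring of one nitrogen and four carbons. In it N7, now formally neutral, bears the methyl group and single bonds to C4 and C8, and C4, also formally neutral, bears the para-nitrophenyl group and its double bond to C1. Geometries from B3LYP-D3(BJ)/def2-SVP; on them electronic energies in the gas phase, barriers from the reactant at its lowest located minimum. From B3LYP-D3(BJ)/def2-SVP to ωB97M-V/def2-TZVP this step's barrier goes from 11.5 kcal/mol to 9.6 kcal/mol: by -1.9 kcal/mol. Of its class 49 steps are computed alike: for them that move has a median of -1.6 kcal/mol, and eight of ten lie between -1.9 kcal/mol and -0.7 kcal/mol: this step lies at the lower edge of that span. Add the class's median to a barrier at B3LYP-D3(BJ)/def2-SVP: in eight of ten or more of these steps the sum lay within 0.9 kcal/mol of the barrier at ωB97M-V/def2-TZVP; on a next step of the class allow for as much. For this step the sum is 9.9 kcal/mol and the barrier at ωB97M-V/def2-TZVP 9.6 kcal/mol: 0.3 kcal/mol apart, within the allowance; taken as it is, the barrier at B3LYP-D3(BJ)/def2-SVP misses that at ωB97M-V/def2-TZVP by 1.9 kcal/mol; this step is one of the 49 steps counted.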